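Start with the groups on and next to the reacting atoms. One molecule, `C[C:6]1=[N+:5]([O-:2])CCC1`, is a ring of five atoms in which C6 and N5 are joined by a double bond. C6 carries a methyl group, and three methylene groups close the ring from N5 back to C6. N5 bears the formal positive charge, and O2, bonded to N5, bears the formal negative charge. The other molecule, `CO[C:8](C)=[CH2:7]`, has a double bond between C7 and C8. C7 is a methylene end, and C8 carries a methoxy group and a methyl group.

As drawn, the step reads `C[C:6]1=[N+:5]([O-:2])CCC1.CO[C:8](C)=[CH2:7]>>CO[C@:8]1(C)[O:2][N:5]2CCC[C@@:6]2(C)[CH2:7]1`.

As drawn, from left to right, this step is a 1,3-dipolar cycloaddition of a nitrone to an alkene.

Reading the two sides against each other, two bonds form: C6-C7 and O2-C8. C6-N5 drops to a single bond, and C7-C8 drops to a single bond. O2, N5, C6, C7 and C8 make up a new ring of five atoms, which shares C6 and N5 with the old ring. C8 ends up bonded to O2, C7, the methoxy group and the methyl group. The methoxy group, both methyl groups and the three ring methylene groups stand in the drawn product just as in the two molecules on the left. The path taken here is endo, with the methyl group as the reference group on the alkene.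

Two conventions come ahead of any number. The level is B3LYP-D3(BJ)/def2-SVP in the gas phase, the energies are given in electronic energy and a barrier is counted from the complex of the two partners, unless something else is named. By bond order is meant the Wiberg bond order in the IAO basis, by charge the IAO charge.

What distances separate C6 from C7 and O2 from C8 on the climb? At 25% of the stretch of the path in which the bonds change, the electronic energy at B3LYP-D3(BJ)/def2-SVP in the gas phase is 16.8 kcal/mol above the complex of the two partners, with C6-C7 at 2.33 Å (bond order 0.20), O2-C8 at 2.34 Å (0.15).

Where does the transition state lie? The transition state lies at 40% of the stretch of the path in which the bonds change.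

Is that early or late? Early or late is judged here by the bond orders: on average the two forming bonds have come 36% of their way at the transition state (early under 40%, late over 60%), which makes it early; the place on the way, in per cent of the stretch, is a second measure. Along the path the bonds change in one stage.

How high is the pass between the two sides of the reaction? The calculation arrives at a barrier that comes to 19.5 kcal/mol in electronic energy above the complex of the two partners at B3LYP-D3(BJ)/def2-SVP in the gas phase. Beside it stands a barrier that comes to 21.7 kcal/mol in electronic energy above the complex of the two partners at ωB97M-V/def2-TZVP//B3LYP-D3(BJ)/def2-SVP in the gas phase.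

What lengths and bond orders do C6-C7 and O2-C8 reach beyond the transition state? At 99% of the stretch of the path in which the bonds change, the electronic energy at B3LYP-D3(BJ)/def2-SVP in the gas phase is 13.6 kcal/mol below the complex of the two partners, with C6-C7 at 1.56 Å (bond order 0.96), O2-C8 at 1.50 Å (0.87).

At 99% of that stretch the path is not yet at its end: the energy there lies 6.2 kcal/mol above the minimum at the product end of the path. The step as a whole has a reaction energy that comes to -19.8 kcal/mol in electronic energy between the minima at the two ends of the path at B3LYP-D3(BJ)/def2-SVP in the gas phase.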